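The forecaster thought the carbon radical was the thing to look at in this drawing. The reaction is `c1c(cc([c:6](c1)[CH:8]C)F)NC1CCCCC1.[CH:4](C#N)=[CH2:7]>>c1[c:6]([C@@H:8](C)[CH2:7][CH:4]C#N)c(F)cc(c1)NC1CCCCC1`. The step is an attack of a carbon radical on an alkene with an acceptor group. C8 carries a methyl group and is bonded to the ring carbon C6. The ring has a fluorine next to C6 and, opposite C6, a nitrogen that bears a cyclohexyl group. In the acrylonitrile, C7 is the methylene end and C4 bears the cyano group. The C8-C7 bond forms and C7-C4 becomes single.

The forecaster reasoned that the radical at C8 was strongly delocalised into the ring, with added help from the para amino group. The methyl group on C8 was thought to stabilise the radical further. The forecaster judged that the fluorine would matter little. Addition should give up the delocalisation, so the barrier should sit above that of a simple alkyl radical.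

Against that, the forecaster thought the amino-bearing ring made the radical nucleophilic, and it reasoned that the cyano group lowered the acceptor orbital of the alkene. Charge transfer from the radical to the alkene should then help at the saddle point, with a significant effect in the gas phase. The forecaster assumed that stacking and dispersion would bind the two partners, and it reasoned that this binding would add to a barrier counted from the bound pair.

For the geometry, the forecaster mistakenly reasoned that the cyano-stabilised radical should make the step less exothermic; stabilising that product radical does the opposite, and it is the stabilised starting radical that lowers the exothermicity. On the forecaster's reasoning, the transition state should then be somewhat later than for a reactive alkyl radical. The forming bond should stay long all the same.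

Now for the calculation. Both geometries and energies were taken from OrbMol v2, which is a neural network potential. The measure is gas-phase electronic energy, from the complex of the two partners. The calculation gives the step a 10.4 kcal/mol barrier. The blind forecast of 12.0 kcal/mol for the barrier turned out 1.6 kcal/mol too high. For the step as a whole there is a reaction energy that comes to -14.2 kcal/mol from the first minimum to the last. The barrier is counted from a single arrangement and conformer of the partners, and a lower one is not ruled out.

The geometries come next. Across the two alkene carbons they give C7-C4 measuring 1.33 Å at the start of the path, a C7-C4 distance of 1.37 Å at the saddle and a C7-C4 distance of 1.49 Å at the path's product end. The link from C8 into the ring shows C8-C6 measuring 1.40 Å at the path's start, a C8-C6 distance of 1.43 Å in the transition state and a C8-C6 distance of 1.51 Å at the path's product end. The new bond comes last, with C8-C7 at 1.55 Å in the path's last minimum and a C8-C7 distance of 2.19 Å in the transition structure. The guess of 2.27 Å for C8-C7 lay 0.08 Å too long. The potential was fitted to ωB97M-V/def2-TZVPD.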